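`C[Si](C)(C)O[C:8]1=[CH:3][S:5][C@H:6]1C>>C[Si](C)(C)O/[C:8](=[CH:6]\C)[CH:3]=[S:5]`

`COc1ccc([C:8]2=[CH:3][S:5][C@@H:6]2C)cc1>>COc1ccc(/[C:8]([CH:3]=[S:5])=[CH:6]\C)cc1`

Read from left to right, both reactions drawn here are of one class: each is a four-electron ring opening of a 2H-thiete.

Both reactions start from a four-membered ring of three carbon atoms and one sulfur atom. The ring runs from C8 through C3 and S5 to C6 and closes back on C8; C8 and C3 share the ring double bond, C3 carries one hydrogen, and C6 carries one hydrogen and a methyl group. In the trimethylsiloxy member and the 4-methoxyphenyl member alike, S5-C6 breaks and no new bond forms between separate atoms, so the ring opens. In the same step, S5-C3 rises to a double bond, C8-C6 rises to a double bond and C3-C8 drops to a single bond. The products are open-chain thioaldehydes: C3 is double-bonded to S5 and singly bonded to C8, and C8 and C6 are joined by a double bond, with the methyl group on C6. One group differs, and it sits on C8. In the trimethylsiloxy member, C8 is bonded to the oxygen of a trimethylsiloxy group; in the 4-methoxyphenyl member, C8 is bonded to a ring carbon of a 4-methoxyphenyl group, with the methoxy group para to that carbon. C8 stands next to C6, one end of the breaking bond, and belongs itself to C8-C6 and C3-C8.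

Two barriers that lie 1.0 kcal/mol or less apart count as too close to call; for either member a barrier is the height above the reactant at its lowest located minimum; the kind of energy and the medium stay the same throughout: electronic energy, in the gas phase; both levels use one set of geometries, optimised at B3LYP-D3(BJ)/def2-SVP. At B3LYP-D3(BJ)/def2-SVP, the trimethylsiloxy member has a barrier of 22.9 kcal/mol and the 4-methoxyphenyl member one of 22.3 kcal/mol; the gap, 0.6 kcal/mol, is too close to call. At ωB97M-V/def2-TZVP the calculation gives 29.1 kcal/mol for the trimethylsiloxy member and 27.7 kcal/mol for the 4-methoxyphenyl member, a gap of 1.4 kcal/mol with the 4-methoxyphenyl member as the lower. The barriers move by +6.2 kcal/mol for the trimethylsiloxy member and by +5.4 kcal/mol for the 4-methoxyphenyl member between B3LYP-D3(BJ)/def2-SVP and ωB97M-V/def2-TZVP; the 4-methoxyphenyl member's barrier less the trimethylsiloxy member's makes a gap of -0.6 kcal/mol before the change and of -1.4 kcal/mol after, a move of 0.8 kcal/mol. Taking the counted pairs of the class together, 120 pairs of 97 reactions, a gap moves by 0.7 kcal/mol in the median where a barrier moves by 6.1 kcal/mol (sizes alone), and by 1.7 kcal/mol or less in eight pairs of ten; taken over the 76 pairs whose gap is called at B3LYP-D3(BJ)/def2-SVP: the same order at ωB97M-V/def2-TZVP in 70, the other order in none, too close to call in 6; this pair is among those counted. For a further pair of this class, the gap at B3LYP-D3(BJ)/def2-SVP stands for the gap at ωB97M-V/def2-TZVP, give or take 1.7 kcal/mol in eight cases of ten; a single barrier is another matter: its median move, 6.1 kcal/mol, is at least twice the gap's, 0.7 kcal/mol; these numbers leave aside how near either level comes to the truth. With 0.8 kcal/mol, the move of this pair's gap lies within the allowance of 1.7 kcal/mol; the order of the two is too close to call at B3LYP-D3(BJ)/def2-SVP and called at ωB97M-V/def2-TZVP, with the 4-methoxyphenyl member the lower.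

How often such an estimate holds was counted on some computed cases of the class; for further cases it may hold less often.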